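A sceptic starts with what the drawing can vouch for: `C[C@H:5]1[S:6][CH:1]=[C:2]1c1ccco1>>C/[CH:5]=[C:2](\c1ccco1)[CH:1]=[S:6]`. The reactant holds a ring of four atoms: S6, C1, C2 and C5. C5 carries a methyl group and a hydrogen, C2 carries the furan ring, C1 carries a hydrogen, and S6 carries no substituent.

As drawn, from left to right, this step is a four-electron ring opening of a 2H-thiete.

What must change? S6-C5 breaks, and no new bond forms between separate atoms. In the drawn structures, C1-C2 drops to a single bond, while C2-C5 and S6-C1 each rise to a double bond. The drawing is silent on timing and cost, so each of these has to be asked about in turn.

How far must S6 and C5 part to reach the saddle point? The optimised structures have an S6-C5 distance of 1.89 Å at the reactant end of the path and an S6-C5 distance of 2.48 Å at the transition state. A distance alone leaves the bonding unmeasured, so bond orders are needed. The charges are IAO charges and the bond orders are of Wiberg's kind, in the IAO basis, at B3LYP-D3(BJ)/def2-SVP. S6-C5 stands at 49% of its change in bond order at the transition state.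

And the three neighbouring bonds at that same point? The calculation has S6-C1 with a bond order of 1.41, C2-C5 with a bond order of 1.24 and C1-C2 with a bond order of 1.47.

Which end of the breaking bond takes up electrons? Sulfur goes from a charge of 0.11 e on S6 at the reactant end of the path to a charge of -0.07 e on S6 at the transition state. Its carbon partner goes from a charge of -0.12 e on C5 at the reactant end of the path to a charge of 0.00 e on C5 at the transition state.

Where on the path does this structure stand? The transition state is central, and along the path the bonds change in one stage.

Only the energies remain open. The level is ωB97M-V/def2-TZVP//B3LYP-D3(BJ)/def2-SVP in the gas phase, the energies are given in electronic energy and a barrier is counted from the minimum at the reactant end of the path, unless something else is named. How high is the pass? The calculation puts it at a 26.8 kcal/mol barrier at ωB97M-V/def2-TZVP//B3LYP-D3(BJ)/def2-SVP in the gas phase, in electronic energy, above the minimum at the reactant end of the path. Where does the step end? The open-chain product stands at a reaction energy of 1.5 kcal/mol at ωB97M-V/def2-TZVP//B3LYP-D3(BJ)/def2-SVP in the gas phase, in electronic energy, between the minima at the two ends of the path.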